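`O=[N+]([O-])c1ccc(/[N:6]=[CH:9]/[CH:8]=[N+:3]=[N-:1])cc1`

The bond to be made is N6-N1, and no bond has to be broken in the reaction as drawn, `O=[N+]([O-])c1ccc(/[N:6]=[CH:9]/[CH:8]=[N+:3]=[N-:1])cc1>>O=[N+]([O-])c1ccc(-[n:6]2[n:1][n:3][cH:8][cH:9]2)cc1`. The step drawn here, read from left to right, is a ring closure of an alpha-diazoimine to a 1,2,3-triazole. In the reactant N6 carries the para-nitrophenyl group and stands double-bonded to C9. C9 is joined to C8, and each of these two carbons bears one hydrogen. C8 is bonded to N3, and N3 to N1, the end atom of the diazo unit, with the formal positive charge on N3 and the formal negative charge on N1. The five atoms N6, C9, C8, N3 and N1 thus form an open chain with N6 and N1 at its two ends, so N6-N1 closes a ring. The drawn product has a five-membered ring of three nitrogen atoms and two carbon atoms. In that product N1 has two neighbours, N3 and N6, and N6 has three, C9, N1 and the carbon of the benzene ring. With the ring written in alternating single and double bonds, N6-C9 and C8-N3 each drop to a single bond and C9-C8 rises to a double bond. N3-N1 is drawn as a double bond on both sides of the arrow. The nitro group stands para to N6 and no bond of it is marked for change.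

For the numbers that follow, the level is B3LYP-D3(BJ)/def2-SVP in the gas phase and the energies are given in electronic energy, unless something else is named; a barrier is counted from the minimum at the reactant end of the path. For the bonds, charges are IAO charges and bond orders are Wiberg bond orders in the IAO basis. The path has a single stage. Along the computed path the bond to look at is N6-N1. 25% into the stretch of the path in which the bonds change, the electronic energy at B3LYP-D3(BJ)/def2-SVP in the gas phase stands at 7.7 kcal/mol above the minimum at the reactant end of the path; N6-N1 is 2.34 Å long (bond order 0.26). Where does the transition state lie? The transition state lies at 32% of the stretch of the path in which the bonds change. How high is the barrier? The calculation gives a barrier of 7.8 kcal/mol in electronic energy above the minimum at the reactant end of the path at B3LYP-D3(BJ)/def2-SVP in the gas phase. Beside it stands a barrier of 10.1 kcal/mol in electronic energy above the minimum at the reactant end of the path at ωB97M-V/def2-TZVP//B3LYP-D3(BJ)/def2-SVP in the gas phase. How far has the bond change come at the transition state? Judged by how far the bond change has come at the transition state, 22% (under 40% early, over 60% late), the transition state is early; the per cent of the stretch says where it lies on the way, which is another measure. At which point of the stretch is the change in N6-N1 at its midpoint? N6-N1 reaches half of its change at 63% of the stretch of the path in which the bonds change. Once more the bond to look at is N6-N1. 97% into the stretch of the path in which the bonds change, the electronic energy at B3LYP-D3(BJ)/def2-SVP in the gas phase stands at 8.7 kcal/mol below the minimum at the reactant end of the path; N6-N1 is 1.46 Å long (bond order 1.11). The point at 97% of that stretch is not the path's end: its energy stands 7.1 kcal/mol above the minimum at the product end of the path. The step carries a -15.8 kcal/mol reaction energy in electronic energy between the minima at the two ends of the path at B3LYP-D3(BJ)/def2-SVP in the gas phase.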